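Start with the bonds that have to be made and broken, and keep the drawing in front of you: `CCC[CH2:1][OH:3].CC(C)[N:7]=[CH2:2]>>CCC[CH:1]=[O:3].CC(C)[NH:7][CH3:2]`. H1-C2 and H3-N7 have to form, while H1-C1 and O3-H3 have to break. Where do the two hydrogens come from? Both leave the alcohol: H1 from C1, the carbon that carries O3, and H3 from O3 itself. Where do they go? H1 goes to C2, the methylene end of the imine, and H3 goes to N7. Now read the heavy atoms on the right-hand side. C1-O3 rises to a double bond, and C2-N7 drops to a single bond. As drawn, from left to right, this step is an uncatalysed transfer of two hydrogens from an alcohol to an imine.

You have one set of structures to work with. The saddle point and the minima on both sides were optimised at B3LYP-D3(BJ)/def2-SVP, and each other level you meet today is a single point on those structures. That leaves you with three questions. How high is the barrier for this step? What does the step give back overall? And how far do these numbers differ from level to level?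

Here the level is B3LYP-D3(BJ)/def2-SVP in the gas phase, energies are told in electronic energy and a barrier is measured from the separated molecules, save where something else is named. For the barrier, the calculation gives a 17.5 kcal/mol barrier above the separated molecules, in electronic energy at B3LYP-D3(BJ)/def2-SVP in the gas phase. For the step as a whole, you get a -9.5 kcal/mol reaction energy between the separate, relaxed molecules of the two sides, in electronic energy at B3LYP-D3(BJ)/def2-SVP in the gas phase.

Which level comes next? Take the one that changes the basis set alone, B3LYP-D3(BJ)/6-31G(d). The barrier there comes out as a 19.5 kcal/mol barrier above the separated molecules, in electronic energy at B3LYP-D3(BJ)/6-31G(d)//B3LYP-D3(BJ)/def2-SVP in the gas phase. The step as a whole comes to a -10.0 kcal/mol reaction energy between the separate, relaxed molecules of the two sides, in electronic energy at B3LYP-D3(BJ)/6-31G(d)//B3LYP-D3(BJ)/def2-SVP in the gas phase. What is the shift? From B3LYP-D3(BJ)/def2-SVP to B3LYP-D3(BJ)/6-31G(d)//B3LYP-D3(BJ)/def2-SVP the barrier, counted from the separated molecules, rises by 2.0 kcal/mol; both barriers are in electronic energy in the gas phase.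

Now go back to the basis set you started with and change the functional, which brings you to ωB97X-D/def2-SVP. Here you read a 21.3 kcal/mol barrier above the separated molecules, in electronic energy at ωB97X-D/def2-SVP//B3LYP-D3(BJ)/def2-SVP in the gas phase. The step as a whole comes to a -10.5 kcal/mol reaction energy between the separate, relaxed molecules of the two sides, in electronic energy at ωB97X-D/def2-SVP//B3LYP-D3(BJ)/def2-SVP in the gas phase. And the shift this time? From B3LYP-D3(BJ)/def2-SVP to ωB97X-D/def2-SVP//B3LYP-D3(BJ)/def2-SVP the barrier, counted from the separated molecules, rises by 3.8 kcal/mol; both barriers are in electronic energy in the gas phase. Outside that comparison, ωB97M-V/def2-TZVP, which benchmarks usually find more accurate, gives this step a barrier of 28.3 kcal/mol on the same geometries.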